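Start at the reactant end of the path, where no bond has started to change yet: `C[Si](C)(C)C[CH2:9][CH2:8][O:4][CH:7]=[O:2]>>C[Si](C)(C)C[CH:9]=[CH2:8].[O:4]=[CH:7][OH:2]`. The step drawn here, read from left to right, is an ester pyrolysis (syn elimination of an acid from a carboxylic or carbonic ester).

Notes on the left side. The reactant `C[Si](C)(C)C[CH2:9][CH2:8][O:4][CH:7]=[O:2]` is a formate ester on a chain of three carbons, with the ester oxygen on one end of the chain and a trimethylsilyl group on the other. Walking in from the ester end: C7 is the formyl carbon, carrying one hydrogen, a double bond to the carbonyl oxygen O2 and a single bond to O4. O4 links C7 to C8. C8 is a methylene carbon bonded to O4 and C9. C9 is the middle carbon of the chain, also a methylene, and H9 is one of its two hydrogens. The third chain carbon carries no label. It is a methylene standing between C9 and the silicon, and the silicon bears three methyl groups. The silyl group therefore sits next to a reacting atom and on none of them.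

Now the right side. One molecule has become two: allyltrimethylsilane `[CH2:8]=[CH:9]C[Si](C)(C)C` and formic acid `[O:4]=[CH:7][OH:2]`. Going through the atoms one at a time, H9 has changed partners: H9-C9 breaks and H9-O2 forms. C8-O4 breaks, which is what separates the two products. C9-C8 rises to a double bond, leaving C8 as the terminal methylene of the alkene and C9 as its inner carbon, still attached to the methylene that carries the silicon. O4-C7 rises to a double bond, and C7-O2 drops to a single bond. The two oxygens have thus traded roles: O4 is the carbonyl oxygen of formic acid, and O2 carries the acidic hydrogen. C7 keeps its own hydrogen throughout, and the three methyl groups and the silicon take no part in any listed bond change. All of this happens in the same step. At the saddle point the reacting atoms H9, O2, C7, O4, C8 and C9 form a ring of six atoms.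

Counted from the minimum at the reactant end of the path, the energies are electronic, at B3LYP-D3(BJ)/def2-SVP in the gas phase; how far a bond has come is measured by the share made of its change in Wiberg bond order from end to end of the path. The step has a barrier of 48.5 kcal/mol and a reaction energy of +9.1 kcal/mol. The saddle point in numbers: H9-O2 1.34 Å (bond order 0.34), H9-C9 1.30 Å (bond order 0.47) and C8-O4 2.02 Å (bond order 0.36). The 68 steps of its class, computed alike, have a median of 53% for how far the three forming and breaking bonds have come at the saddle point, and eight of ten lie between 50% and 55%; here it is 52% on the mean: this step lies inside that span. Halved at the median of their reaction energies, +9.2 kcal/mol, these steps show a median of 52% at the saddle points of the less uphill half and of 54% in the other half: 2 points apart, the less uphill half the less far along, but step by step the tie is weak (a correlation of +0.36 between reaction energy and progress; under +0.50): in this class the two halves do not part clearly; this step is of the less uphill half. The 116 classes computed alike, cut in three by their median reaction energies: in the most downhill third (-107.7 kcal/mol to -31.9 kcal/mol) the classes' saddle points lie at a median of 27%, in the middle third at 40%, in the third at the uphill end (-6.0 kcal/mol to +37.8 kcal/mol) at 51%; this step's class, at +9.2 kcal/mol, is of the last third; for related steps textbooks know this direction, the more downhill the earlier the saddle point, as the Hammond postulate. A next step of this step's class has 3 points to allow for around the class's median: eight of ten or more of its steps keep within that.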